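`COC[C:8](=[C:10]=[O:4])[C:6](C)=[O:3].C[C:9]#[CH:5]>>COC[c:8]1[c:10](=[O:4])[cH:5][c:9](C)[o:3][c:6]1C`

`C[C:6](=[O:3])[C:8](c1ccccn1)=[C:10]=[O:4].C[C:9]#[CH:5]>>C[c:6]1[o:3][c:9](C)[cH:5][c:10](=[O:4])[c:8]1-c1ccccn1`

The pair shown is made of two reactions of a single class: from left to right as drawn, a [4+2] cycloaddition of an alpha-oxoketene with an alkyne to a 4H-pyran-4-one each time.

The single change between the two structures lies on C8: the methoxymethyl member carries a methoxymethyl group there, the 2-pyridyl member a 2-pyridyl group. In each member the left-hand side holds two separate molecules, an alpha-oxoketene and the alkyne, and the alkyne is the same molecule in both. In the alpha-oxoketene C8 is doubly bonded to C10, C10 is doubly bonded to O4, and C8 is singly bonded to C6, which is doubly bonded to O3. The alkyne has its triple bond between C9 and C5. The right-hand side of each member is one molecule, with a six-membered ring running through O3, C6, C8, C10, C5 and C9. Two bonds are new on the right-hand side of both reactions: O3-C9 and C10-C5. No connection between two atoms is gone. O3-C6 drops to a single bond, C8-C10 drops to a single bond, C6-C8 rises to a double bond, and C9-C5 is a double bond in place of the triple bond. The changed group sits directly on C8 on each side. C8 is an atom whose bonds change, and it stands next to C6 and C10; C10 carries one of the two new bonds. In the methoxymethyl member the group is joined to C8 through its methylene carbon, in the 2-pyridyl member through the ring carbon next to the ring nitrogen.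

Either member's reaction energy is a difference between the separate, relaxed molecules of the two sides: right-hand side less left-hand side; reactants and products keep the structures optimised at B3LYP-D3(BJ)/def2-SVP, at whichever level their energy is computed; neither the kind of energy nor the medium changes: each number is an electronic reaction energy in the gas phase; lower means further towards the negative; at 1.0 kcal/mol or less apart, two reaction energies are too close to call.

At M06-2X/def2-TZVP, -58.2 kcal/mol is computed as the reaction energy of the methoxymethyl member, -56.2 kcal/mol as that of the 2-pyridyl member: a difference of 2.0 kcal/mol, and the methoxymethyl member lies lower.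

At ωB97M-V/def2-TZVP the methoxymethyl member shows a reaction energy of -59.2 kcal/mol, the 2-pyridyl member one of -56.5 kcal/mol: a difference of 2.7 kcal/mol, and the methoxymethyl member lies lower.

The difference, the 2-pyridyl member's reaction energy less the methoxymethyl member's, is itself a reaction energy: that of a formal exchange, the 2-pyridyl member's reaction run forwards and the methoxymethyl member's run backwards.

Putting ωB97M-V/def2-TZVP in place of M06-2X/def2-TZVP shifts the methoxymethyl member's reaction energy by -1.0 kcal/mol and the 2-pyridyl member's by -0.3 kcal/mol; the difference reads +2.0 kcal/mol at M06-2X/def2-TZVP and +2.7 kcal/mol at ωB97M-V/def2-TZVP and so changes by 0.7 kcal/mol.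

From 229 reactions of this class 333 pairs were formed and counted: this change of level shifts a reaction energy by 0.5 kcal/mol and the difference within a pair by 0.3 kcal/mol, median sizes; in eight pairs out of ten the difference changes by at most 0.6 kcal/mol; ranking is possible at M06-2X/def2-TZVP for 214 pairs: at ωB97M-V/def2-TZVP the ranking comes out the same in 202, opposite in none, too close to call in 12; this pair is part of that count.

Looking ahead to the next pair of this class, estimate the difference at ωB97M-V/def2-TZVP by the one at M06-2X/def2-TZVP; eight times out of ten the two lie within 0.6 kcal/mol; in 202 of the 214 ranked pairs the lower member stays the same; for a single reaction energy the median shift is 0.5 kcal/mol, above the difference's 0.3 kcal/mol yet under two times that; the accuracy of either level is not what these counts test.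

In this pair the difference changes by 0.7 kcal/mol, outside the rule's 0.6 kcal/mol; the methoxymethyl member stays the lower member, at M06-2X/def2-TZVP and at ωB97M-V/def2-TZVP.

How often such an estimate holds was counted on some computed cases of the class; for further cases it may hold less often.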